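In the reaction `CC(C)C[C:9](/[CH:1]=[C:3](/C)[O:2][CH:6]=O)=[O:7]>>CC(C)C/[C:9](=[CH:1]/[C:3](C)=[O:2])[O:7][CH:6]=O`, the bond to be made is O7-C6 and the bond to be broken is O2-C6.

The step drawn here, read from left to right, is a 1,5-shift of an acyl group between the two oxygens of an enol ester of a 1,3-dicarbonyl compound.

The reactant `C/[C:3](=[CH:1]/[C:9](=[O:7])CC(C)C)[O:2][CH:6]=O` has a backbone of three carbons: C3, C1 and C9. At one end, C3 carries a methyl group and O2. At the other end, C9 carries an isobutyl group and O7, a ketone oxygen. C1 stands between them, carries one hydrogen and is doubly bonded to C3. The isobutyl group is attached to C9 through its methylene end, and that methylene carbon is joined to a carbon bearing two methyl groups. O2 links C3 to C6. C6 carries one hydrogen and a doubly bonded oxygen without a label, so the acyl group on the move is a formyl group.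

In the product `C[C:3](=[O:2])/[CH:1]=[C:9](/CC(C)C)[O:7][CH:6]=O`, the formyl group stands on O7, and the two ends have exchanged their roles. C9 now carries the isobutyl group and the ester oxygen O7, and it is doubly bonded to C1. C3 now carries the methyl group and the ketone oxygen O2. Reactant and product are isomers. The alkyl groups at the two ends differ, methyl on C3 and isobutyl on C9, so the two sides are two different molecules.

One bond forms, one breaks, and four change their order. O7-C6 forms. O2-C6 breaks. C9-C1 rises to a double bond. C3-O2 rises to a double bond. O7-C9 drops to a single bond. C1-C3 drops to a single bond. C6 is the atom that changes its partner, from O2 to O7. O2 goes from linking oxygen of the ester to ketone oxygen, and O7 goes from ketone oxygen to linking oxygen of the ester. The carbon-carbon double bond stands between C1 and C3 in the reactant and between C1 and C9 in the product. The methyl group on C3, the isobutyl group on C9, the hydrogen on C1 and the hydrogen on C6 stay where they are on both sides.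

A bond's progress is the share made of its change in Wiberg bond order from end to end of the path; the energies, electronic, in the gas phase, at B3LYP-D3(BJ)/def2-SVP, count from the minimum at the reactant end of the path.

The barrier comes to 10.2 kcal/mol, the reaction energy to +0.8 kcal/mol.

The saddle point in numbers: O7-C6 1.66 Å (bond order 0.55) and O2-C6 1.67 Å (bond order 0.55).

There the two forming and breaking bonds have come 51% of their way on the mean; in its class, 73 steps computed alike, the median is 50% and eight of ten lie between 49% and 51%: this step lies at the upper edge of that span.

Cut in two at their median reaction energy, +0.3 kcal/mol, these steps part so: the half with the lower reaction energies has its saddle points at a median of 50%, the other half at 51%: in this class the two halves do not part clearly; this step is of the half with the higher reaction energies.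

Three classes, computed alike and ordered by their median reaction energies, each with that median and, behind it, the median of how far the bonds have come at its saddle points: a loss of carbon dioxide from a dioxazolone to an isocyanate (the Lossen type), 65 steps: -46.0 kcal/mol, 45%; a transfer of two hydrogens from formic acid to an imine, drawn as one step, 37 steps: -17.3 kcal/mol, 50%; this step's class, 73 steps: +0.3 kcal/mol, 50%.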